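Take the drawing that gave the forecaster its first thought: `C[N:3]([SiH3:4])[C:8](c1cccc(F)c1)=[O:5]>>C/[N:3]=[C:8](\c1cccc(F)c1)[O:5][SiH3:4]`. The step drawn here, read from left to right, is a 1,3-shift of a silyl group from nitrogen to oxygen. What can you read off the structures alone? N3 carries a methyl group, the silyl group and C8. C8 carries the aryl ring with its fluorine, and O5 is doubly bonded to C8. On the right, the silyl group sits on O5. Si4-N3 breaks and Si4-O5 forms. N3-C8 rises to a double bond and C8-O5 drops to a single bond.

The forecaster pictured the silyl group crossing the amide unit while C8 and its substituents would stay in place. What would make such a crossing possible? The forecaster reasoned that silicon would expand its coordination in the transition state. It thought silicon would accept a lone pair from O5 while still bound to N3. That should lower the barrier compared with a carbon migration. The forecaster expected the geometry of the shift and the partial loss of amide conjugation to work against that gain. In the forecaster's view the strong silicon-oxygen bond and the imine should leave the product somewhat more stable than the reactant. The forecaster concluded that the transition state should not be late. It reasoned that the cyclic shift should keep the two partial silicon bonds nearly symmetric, so the transition state would be central. The forecaster guessed one barrier height and one distance for each of the two silicon bonds.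

So what does the calculation say? Start with the energies. Energies are given in electronic energy at ωB97M-V/def2-TZVP//B3LYP-D3(BJ)/def2-SVP in the gas phase, unless something else is named, and a barrier is counted from the reactant at its lowest located minimum. The two ends of the path are separated by a reaction energy in electronic energy between the separate, relaxed molecules of the two sides at ωB97M-V/def2-TZVP//B3LYP-D3(BJ)/def2-SVP in the gas phase that comes to 3.0 kcal/mol. The forecaster's guess of a somewhat more stable product does not hold at this level: the product lies above the reactant. How high is the climb between them? On the geometries optimised at B3LYP-D3(BJ)/def2-SVP, the saddle point's and those of the minima on both sides, the barrier in electronic energy above the reactant at its lowest located minimum in the gas phase comes to 11.9 kcal/mol at B3LYP-D3(BJ)/def2-SVP, 9.7 kcal/mol at B3LYP/6-31G(d), 10.7 kcal/mol at B3LYP-D3(BJ)/6-31G(d), 10.9 kcal/mol at M06-2X/def2-TZVP and 10.1 kcal/mol at ωB97M-V/def2-TZVP. The blind forecast of 25.0 kcal/mol for the barrier in electronic energy above the reactant at its lowest located minimum at ωB97M-V/def2-TZVP//B3LYP-D3(BJ)/def2-SVP in the gas phase came out 14.9 kcal/mol too high. Does a continuum around the molecule move the barrier? Going from the gas phase to the SMD (solvation model based on density) continuum model of acetonitrile at B3LYP-D3(BJ)/def2-SVP, in electronic energy, moves the barrier, counted from the reactant at its lowest located minimum, by 0.2 kcal/mol, which counts as about the same. Going from the gas phase to the SMD (solvation model based on density) continuum model of toluene at B3LYP-D3(BJ)/def2-SVP, in electronic energy, moves the barrier, counted from the reactant at its lowest located minimum, by 0.0 kcal/mol, which counts as about the same.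

Now walk along the path itself. The path runs in one stage. Begin at nitrogen: the structure has an Si4-N3 distance of 1.80 Å at the reactant end of the path, and the saddle point has an Si4-N3 distance of 2.01 Å at the transition state. The forecast of 2.05 Å for Si4-N3 came out 0.04 Å too long, which counts as a hit. Turn to oxygen, where the path closes with an Si4-O5 distance of 1.72 Å at the product end of the path and the saddle point stands at an Si4-O5 distance of 1.92 Å at the transition state. The forecast of 2.05 Å for Si4-O5 came out 0.13 Å too long, which counts as a hit.

Lengths tell you where the atoms sit. What do the electrons do? Charges are IAO charges and bond orders are Wiberg bond orders in the IAO basis, at B3LYP-D3(BJ)/def2-SVP. The silicon has 0.75 e on Si4 at the reactant end of the path and 0.78 e on Si4 at the transition state. For the nitrogen, look at -0.43 e on N3 at the reactant end of the path beside -0.34 e on N3 at the transition state. The oxygen shows -0.48 e on O5 at the reactant end of the path beside -0.54 e on O5 at the transition state.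

How far have the bonds come at the saddle point? The optimised structure has a bond order of 0.46 for Si4-O5 and a bond order of 0.47 for Si4-N3. Inside the amide unit you find a bond order of 1.52 for N3-C8 and a bond order of 1.27 for C8-O5. Si4-O5 stands at 59% of its change in bond order, and Si4-N3 stands at 46% of its change in bond order. The two forming and breaking bonds have made 53% of their change in bond order on average. You can read the balance of the two silicon bonds from a synchronicity of 0.87 at the transition state. As to the look of the saddle point, the blind forecast that the transition state would be central holds: the transition state is central.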